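`Cl[C:5](=[CH2:2])[CH:4]=[O:7].CO[C:6]1=[CH:8]CCCC1`

Chlorine sits on C5 of `Cl[C:5](=[CH2:2])[CH:4]=[O:7]`, the carbon between the methylene end C2 and the aldehyde carbon C4, which carries O7. The other molecule, `CO[C:6]1=[CH:8]CCCC1`, has a methoxy group on C6, one end of a ring double bond whose other end, C8, bears a hydrogen. The step as drawn is `Cl[C:5](=[CH2:2])[CH:4]=[O:7].CO[C:6]1=[CH:8]CCCC1>>CO[C@@:6]12CCCC[C@@H:8]1[CH2:2][C:5](Cl)=[CH:4][O:7]2`. Two bonds form, C2-C8 and O7-C6. In the drawing, C2-C5 drops to a single bond, C4-O7 drops to a single bond, C8-C6 drops to a single bond and C5-C4 rises to a double bond.

As drawn, from left to right, this step is a hetero-Diels-Alder reaction of a heterodiene with an alkene. The ring that holds the reacting double bond sits under the diene's two inner atoms, and the group on that ring's reacting carbon points away from them.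

The forecaster reasoned that the methoxy group should donate into the bond between C6 and C8, with the largest donor coefficient on C8. It reasoned that the chlorine on C5 and the carbonyl should pull the largest acceptor coefficient onto C2. From this pairing one would expect C2-C8 to run ahead of O7-C6, with a positive charge developing on C6. The forecaster concluded that the path should still run in one stage, because closure through O7-C6 would be downhill once the carbon-carbon bond had formed. The transition state was expected to lie early, with only the carbon-carbon bond partly formed. The forecaster judged that a barrier counted from the complex should include a cost for separating charge in the gas phase.

Now the path, from the reactant end. Unless something else is named, barriers are counted from the complex of the two partners and given in electronic energy, in the gas phase, at B3LYP-D3(BJ)/def2-SVP. By bond order is meant the Wiberg bond order in the IAO basis, by charge the IAO charge.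

Where does the transition state lie? The transition state comes at 33% of the stretch of the path in which the bonds change. The bonds to look at there are C2-C8 and O7-C6. 33% into the stretch of the path in which the bonds change, the electronic energy at B3LYP-D3(BJ)/def2-SVP in the gas phase stands at 14.6 kcal/mol above the complex of the two partners; C2-C8 is 2.01 Å long (bond order 0.50), O7-C6 is 2.47 Å long (0.13).

The height of this saddle point in the calculation comes to a barrier of 18.1 kcal/mol at ωB97M-V/def2-TZVP//B3LYP-D3(BJ)/def2-SVP in the gas phase, in electronic energy, above the complex of the two partners. The path's own profile has a barrier of 14.6 kcal/mol at B3LYP-D3(BJ)/def2-SVP in the gas phase, in electronic energy, above the complex of the two partners. The blind forecast of 14.0 kcal/mol for the barrier in electronic energy above the complex of the two partners at B3LYP-D3(BJ)/def2-SVP in the gas phase came out 0.6 kcal/mol too low, which counts as a hit. The blind forecast that the transition state would be early holds: judged by how far the bond changes have come at the transition state, 32% on average (under 40% early, over 60% late), the transition state is early; the per cent of the stretch says where it lies on the way, which is another measure.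

Do C2-C8 and O7-C6 change together or one after the other? The blind forecast that C2-C8 would change before O7-C6 along the path holds: along the path O7-C6 lags behind C2-C8. C2-C8 has made half of its change by 33% of the stretch of the path in which the bonds change, and O7-C6 has made half of its change by 69% of that stretch. As for the form of the path, the blind forecast that the path would run in one stage holds: along the path the bonds change in one stage.

Down the path, C2-C8 and O7-C6 are again the bonds to look at. 97% into the stretch of the path in which the bonds change, the electronic energy at B3LYP-D3(BJ)/def2-SVP in the gas phase stands at 16.6 kcal/mol below the complex of the two partners; C2-C8 is 1.55 Å long (bond order 0.97), O7-C6 is 1.58 Å long (0.79). At 97% of that stretch the path is not yet at its end: the energy there lies 15.2 kcal/mol above the minimum at the product end of the path. The step has a reaction energy of -31.8 kcal/mol at B3LYP-D3(BJ)/def2-SVP in the gas phase, in electronic energy, between the minima at the two ends of the path.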